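Bromine sits on the reacting carbon of one molecule and the ester group on the reacting carbon of the other, as the drawn step makes plain: `Br[C:1]#[N+:6][O-:2].COC(=O)[C:3]#[N:9]>>COC(=O)[c:3]1[o:2][n:6][c:1](Br)[n:9]1`. In the bromine-bearing molecule C1 is triply bonded to N6, and N6 is bonded to O2. N6 carries a formal positive charge and O2 a formal negative one, so C1, N6 and O2 make a chain with bromine on one end atom and the charged oxygen as the other end atom. In the other molecule C3 is triply bonded to N9, and the ester group is attached to C3 through its carbonyl carbon, which leaves N9 as a terminal atom with no substituent.

As drawn, from left to right, this step is a 1,3-dipolar cycloaddition of a nitrile oxide to a nitrile.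

As drawn, two bonds form, C1-N9 and O2-C3. The drawn product holds a five-membered ring of O2, N6, C1, N9 and C3, with the bromine atom still on C1 and the ester group still on C3. In that ring C1 stands between N6 and N9, and C3 stands between O2 and N9, while N9 is the atom that links the two carbons.

Several matters stay open, and the drawing alone settles none of them. Where along the stretch of bond change does the transition state lie? The transition state comes at 30% of the stretch of the path in which the bonds change.

Two conventions apply from here on: energies are given in electronic energy at B3LYP-D3(BJ)/def2-SVP in the gas phase, unless something else is named, and a barrier is counted from the complex of the two partners, and by bond order is meant the Wiberg bond order in the IAO basis.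

At the transition state, how far have the bond changes come? Judged by how far the bond changes have come at the transition state, 22% on average (under 40% early, over 60% late), the transition state is early; the per cent of the stretch says where it lies on the way, which is another measure.

The atoms to watch are the pair C1 and N9 and the pair O2 and C3: at 30% of the stretch of the path in which the bonds change the electronic energy at B3LYP-D3(BJ)/def2-SVP in the gas phase is 14.1 kcal/mol above the complex of the two partners, with C1-N9 at 2.02 Å (bond order 0.33), O2-C3 at 2.25 Å (0.20).

How high is the climb from the complex? Here the calculation gives a barrier in electronic energy above the complex of the two partners at B3LYP-D3(BJ)/def2-SVP in the gas phase that comes to 14.1 kcal/mol. Beside it stands a barrier in electronic energy above the complex of the two partners at ωB97M-V/def2-TZVP//B3LYP-D3(BJ)/def2-SVP in the gas phase that comes to 16.4 kcal/mol.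

Do C1-N9 and O2-C3 change together, or does one of them go ahead? Along the path O2-C3 lags behind C1-N9. Along the path the bonds change in one stage.

Then C1-N9 and O2-C3 can be read once more: at 97% of the stretch of the path in which the bonds change the electronic energy at B3LYP-D3(BJ)/def2-SVP in the gas phase is 40.9 kcal/mol below the complex of the two partners, with C1-N9 at 1.40 Å (bond order 1.18), O2-C3 at 1.46 Å (1.04).

At 97% of that stretch the path is not yet at its end: the energy there lies 13.4 kcal/mol above the minimum at the product end of the path. For the step as drawn the computed profile has a reaction energy of -54.3 kcal/mol in electronic energy between the minima at the two ends of the path at B3LYP-D3(BJ)/def2-SVP in the gas phase.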